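Look at the reactant `CC[C@H]1CCCO1` the way the forecaster did, with nothing but the drawing. The forecaster thought at once of a saturated five-membered ring ether that would have to come apart into two unsaturated pieces, `C=CCCC` and `C=O`. Here is the labelled reaction: `CC[C@@H:8]1[O:5][CH2:3][CH2:1][CH2:4]1>>CC[CH2:8][CH:4]=[CH2:1].[O:5]=[CH2:3]`. You can read the changes off the drawing. C1-C3 breaks and C8-O5 breaks, while H4 gives up C4-H4, which breaks, and the new bond C8-H4 forms on the neighbouring carbon.

What did the forecaster make of the barrier? It reasoned that all partners are closed-shell and saturated. It thought that nothing would help the breaking bonds apart from the oxygen lone pairs and the secondary carbon C8. The forecaster expected a very high barrier on these grounds. It argued that the ethyl group on C8 would support some cationic character there, and that this should take a small amount off the barrier.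

And the geometry? The forecaster pictured H4 as a bridge between C4 and C8, as it would be in a hydride shift toward a cation-like centre. It expected the distance from H4 to the receiving carbon to be that of such a bridging hydrogen. The forecaster thought that C1-C3 would be clearly stretched but only partly opened. It reasoned that one ring bond would be largely gone, the hydrogen in the middle and the carbon-carbon bond moderately stretched. The forecaster concluded that the transition state should be central.

The energies at ωB97X-D3/def2-TZVP are electronic energies with zero-point energy in the gas phase, each side as the set optimised it, the molecules of a side together as one complex: the energies and the saddle point come from the data set of Grambow, Pattanaik and Green, which checked that the motion of the imaginary mode fits the bonds that change and reports no path followed down from the saddle point. Ours, at B3LYP-D3(BJ)/def2-SVP on the set's geometries, are the bond orders (Wiberg, IAO basis), the IAO charges and any energy named at that level.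

Now to the saddle point itself, where the reacting atoms form a ring of six atoms. Take the hydrogen to begin with. The optimised structure has C8-H4 at 1.30 Å at the transition state, beside C4-H4 at 1.35 Å. On the new bond to hydrogen: the forecast of 1.35 Å for C8-H4 is 0.05 Å longer than the calculated value and counts as a hit.

What about the ring bonds? In the reactant you find C1-C3 at 1.53 Å in the reactant and C8-O5 at 1.42 Å. At the saddle point the oxygen stands off, with C8-O5 at 2.41 Å at the transition state, and the carbon-carbon bond shows C1-C3 at 1.75 Å. The forecast of 1.85 Å for C1-C3 is 0.10 Å longer than the calculated value and counts as a hit.

How far has each bond come? In bond-order terms, C8-O5 has made 78% of its change in bond order, and C1-C3 has made 33% of its change in bond order. For the two bonds to hydrogen, C8-H4 has made 51% of its change in bond order, and C4-H4 has made 56% of its change in bond order. Then the mean: on average the four forming and breaking bonds stand at 55% of their change in bond order. As to where that places the saddle point, the blind forecast that the transition state would be central holds: the transition state is central.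

How high is it? Begin with the two sides: the calculation finds a reaction energy that comes to 25.2 kcal/mol. For the way back there is a reverse barrier of 62.5 kcal/mol above the products' complex. The forward climb is a barrier above the reactant that comes to 87.7 kcal/mol. Set against that number, the blind forecast of 93.0 kcal/mol for the barrier lies 5.3 kcal/mol over the calculated value.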